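In `C/[CH:1]=[CH:5]/[CH:9]=[CH:4]/Cl.COCC[CH:8]=[O:3]>>COCC[C@H:8]1[C@H:1](C)[CH:5]=[CH:9][C@H:4](Cl)[O:3]1` the bonds that have to be made are C1-C8 and C4-O3. Nothing is drawn as breaking outright, and the remaining work lies in bond order: C8-O3 drops to a single bond, C1-C5 and C9-C4 each drop to a single bond, and C5-C9 rises to a double bond. C1 carries the methyl group, C4 the chlorine, and C8 the chain that ends in the methoxy group. The drawn product holds a six-membered ring of C8, C1, C5, C9, C4 and O3.

The step drawn here, read from left to right, is a hetero-Diels-Alder reaction of a diene with a heterodienophile.

At the saddle point the reacting atoms form a ring of six atoms, in the exo arrangement. That saddle point and the minima on both sides were optimised at B3LYP-D3(BJ)/def2-SVP, and every other level discussed here is a single point on those geometries. How high is the barrier at the geometry's own level? What does each of the other levels give, and how far does each stand from that first value?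

Unless the sentence names something else, read every energy as electronic energy at B3LYP-D3(BJ)/def2-SVP in the gas phase and every barrier as measured from the separated molecules. For the structures as optimised, the calculation gives a 23.2 kcal/mol barrier in electronic energy above the separated molecules at B3LYP-D3(BJ)/def2-SVP in the gas phase. One single point keeps the functional and replaces the basis set, and it yields a 26.4 kcal/mol barrier in electronic energy above the separated molecules at B3LYP-D3(BJ)/def2-TZVP//B3LYP-D3(BJ)/def2-SVP in the gas phase. Another keeps the basis set and replaces the functional, and it yields a 21.5 kcal/mol barrier in electronic energy above the separated molecules at PBE0-D3(BJ)/def2-SVP//B3LYP-D3(BJ)/def2-SVP in the gas phase. The three remaining levels differ from the geometry's level in both functional and basis set. The first of these returns a 26.5 kcal/mol barrier in electronic energy above the separated molecules at M06-2X/6-311+G(d,p)//B3LYP-D3(BJ)/def2-SVP in the gas phase. With the same basis set, a further functional returns a 28.2 kcal/mol barrier in electronic energy above the separated molecules at ωB97X-D/6-311+G(d,p)//B3LYP-D3(BJ)/def2-SVP in the gas phase. The last of the series returns a 27.7 kcal/mol barrier in electronic energy above the separated molecules at ωB97M-V/def2-TZVP//B3LYP-D3(BJ)/def2-SVP in the gas phase.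

Where does the product lie against the reactants at each of these levels? The geometry's own level assigns a reaction energy of -31.4 kcal/mol in electronic energy between the separate, relaxed molecules of the two sides at B3LYP-D3(BJ)/def2-SVP in the gas phase. The single point with the new basis set assigns a reaction energy of -23.6 kcal/mol in electronic energy between the separate, relaxed molecules of the two sides at B3LYP-D3(BJ)/def2-TZVP//B3LYP-D3(BJ)/def2-SVP in the gas phase. The one with the new functional assigns a reaction energy of -38.5 kcal/mol in electronic energy between the separate, relaxed molecules of the two sides at PBE0-D3(BJ)/def2-SVP//B3LYP-D3(BJ)/def2-SVP in the gas phase. Of the remaining three, the first assigns a reaction energy of -33.2 kcal/mol in electronic energy between the separate, relaxed molecules of the two sides at M06-2X/6-311+G(d,p)//B3LYP-D3(BJ)/def2-SVP in the gas phase. The second assigns a reaction energy of -31.3 kcal/mol in electronic energy between the separate, relaxed molecules of the two sides at ωB97X-D/6-311+G(d,p)//B3LYP-D3(BJ)/def2-SVP in the gas phase. The third assigns a reaction energy of -31.5 kcal/mol in electronic energy between the separate, relaxed molecules of the two sides at ωB97M-V/def2-TZVP//B3LYP-D3(BJ)/def2-SVP in the gas phase.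

Now the shifts of the barrier against the geometry's own level, taken in the same order. For the replaced basis set, going from B3LYP-D3(BJ)/def2-SVP to B3LYP-D3(BJ)/def2-TZVP//B3LYP-D3(BJ)/def2-SVP, in electronic energy in the gas phase, raises the barrier, counted from the separated molecules, by 3.2 kcal/mol. For the replaced functional, going from B3LYP-D3(BJ)/def2-SVP to PBE0-D3(BJ)/def2-SVP//B3LYP-D3(BJ)/def2-SVP, in electronic energy in the gas phase, lowers the barrier, counted from the separated molecules, by 1.7 kcal/mol. Among the levels that differ in both respects, going from B3LYP-D3(BJ)/def2-SVP to M06-2X/6-311+G(d,p)//B3LYP-D3(BJ)/def2-SVP, in electronic energy in the gas phase, raises the barrier, counted from the separated molecules, by 3.3 kcal/mol. Next, going from B3LYP-D3(BJ)/def2-SVP to ωB97X-D/6-311+G(d,p)//B3LYP-D3(BJ)/def2-SVP, in electronic energy in the gas phase, raises the barrier, counted from the separated molecules, by 5.0 kcal/mol. Finally, going from B3LYP-D3(BJ)/def2-SVP to ωB97M-V/def2-TZVP//B3LYP-D3(BJ)/def2-SVP, in electronic energy in the gas phase, raises the barrier, counted from the separated molecules, by 4.5 kcal/mol.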